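The bonds that must be made in `C[N-:6][N+:7]#[C:2]C(F)(F)F.CC[C:1]#[C:4]C>>CC[c:1]1[n:6](C)[n:7][c:2](C(F)(F)F)[c:4]1C` are C2-C4 and N6-C1, and every bond drawn in the two reactants remains in the product, with none broken. As drawn, from left to right, this step is a 1,3-dipolar cycloaddition of a nitrile imine to an alkyne. The nitrile imine `C[N-:6][N+:7]#[C:2]C(F)(F)F` is an open chain. Its methyl group stands on N6, which carries the formal negative charge. N6 is joined by a single bond to N7, which carries the formal positive charge, and N7 is joined by a triple bond to C2. C2 bears a trifluoromethyl group, and the three atoms N6, N7 and C2 therefore carry a substituent at each end and none in the middle. In the alkyne `CC[C:1]#[C:4]C`, C1 and C4 are joined by a triple bond, C1 bears an ethyl group, C4 bears a methyl group, and neither carbon bears hydrogen. The two ends of the alkyne differ, and the labels pair them with the ends of the chain: N6 meets the ethyl-bearing C1, and C2 meets the methyl-bearing C4. At the saddle point the reacting atoms form a ring of five atoms. In the product `CC[c:1]1[n:6](C)[n:7][c:2](C(F)(F)F)[c:4]1C`, the new bonds C2-C4 and N6-C1 close a neutral five-membered ring, a pyrazole, and the formal charges are gone. C2-N7 and C4-C1, triple as drawn in the reactants, are now bonds of that ring. N6 bears the methyl group and is bonded to C1, C1 bears the ethyl group, C4 the methyl group, C2 the trifluoromethyl group, and N7 bears no substituent. Both barriers count from the separated molecules, at B3LYP-D3(BJ)/def2-SVP, with geometries and harmonic frequencies of that level, as ideal gases at 298.15 K and 1 atm each; in this class two molecules meet at the saddle point. The Gibbs free energy of activation is the electronic barrier plus the changes in zero-point energy and thermal enthalpy, plus the entropy term, which is minus the temperature times the change in entropy. A correction of +15.6 kcal/mol leads from 5.3 kcal/mol in electronic energy to 20.9 kcal/mol in free energy. By itself the entropy term is +15.2 kcal/mol: two molecules that moved freely are one unit at the saddle point, and that motion is now vibration. 108 reactions counted for the class: a median correction of +12.3 kcal/mol, four in five between +11.3 kcal/mol and +13.9 kcal/mol; here it lies over that range. What to try on a further reaction of the class: add 12.3 kcal/mol, allow a margin of 1.6 kcal/mol; at least four cases in five stayed inside that. 5.3 kcal/mol plus 12.3 kcal/mol makes 17.6 kcal/mol; computed: 20.9 kcal/mol; the gap, 3.3 kcal/mol, lies outside the margin.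

How often such an estimate holds was counted on some computed cases of the class; for further cases it may hold less often.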